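Student: Which atoms of these two molecules end up bonded to each other, and what does each one bring to the new ring?

Tutor: Start with the groups at the reacting atoms in the reaction as drawn, `C[N-:9][N+:6]#[C:7]C(F)(F)F.CC(C)[C:8]#[CH:5]>>CC(C)[c:8]1[c:7](C(F)(F)F)[n:6][n:9](C)[cH:5]1`. As drawn, from left to right, this step is a 1,3-dipolar cycloaddition of a nitrile imine to an alkyne. The nitrile imine `C[N-:9][N+:6]#[C:7]C(F)(F)F` has a methyl group on N9, and N9 carries the formal negative charge. Its neighbour N6 carries the formal positive charge and is joined by a triple bond to C7, which bears the trifluoromethyl group. The alkyne `[CH:5]#[C:8]C(C)C` has its triple bond between C8, which bears an isopropyl group, and C5, which bears a hydrogen. On the right stands `CC(C)[c:8]1[cH:5][n:9](C)[n:6][c:7]1C(F)(F)F`, a pyrazole: a five-membered ring of C8, C7, N6, N9 and C5, with no formal charge on any atom. Two bonds form, C7-C8 and N9-C5. Neither C7-N6 nor C8-C5 is a triple bond on the product side; each is a ring bond there. The trifluoromethyl and isopropyl groups stand on neighbouring ring atoms, C7 and C8, and the methyl group and the ring hydrogen stand on neighbouring ring atoms, N9 and C5.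

A reaction energy is the difference between the separate, relaxed molecules of the two sides; electronic energies in the gas phase are used throughout; the geometries come from B3LYP-D3(BJ)/def2-SVP and stay the same at both levels. This step's reaction energy reads -116.5 kcal/mol at B3LYP-D3(BJ)/def2-SVP and -106.0 kcal/mol at B3LYP-D3(BJ)/def2-TZVP: a shift of +10.5 kcal/mol. In this class, with 384 steps counted, the median shift is +8.7 kcal/mol and eight of ten fall between +7.9 kcal/mol and +10.2 kcal/mol; this step is among those counted and lies over that span. For a further step of this class, add 8.7 kcal/mol to its reaction energy at B3LYP-D3(BJ)/def2-SVP to estimate the one at B3LYP-D3(BJ)/def2-TZVP, usually to within 1.5 kcal/mol, that span's farthest reach from its median; it is the shift's spread that the margin measures: how near either level comes to the true value is another matter. Worked on this step, -116.5 kcal/mol plus 8.7 kcal/mol makes -107.8 kcal/mol; at B3LYP-D3(BJ)/def2-TZVP the calculation gives -106.0 kcal/mol, 1.8 kcal/mol away, outside the margin.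

How often such an estimate holds was counted on some computed cases of the class; for further cases it may hold less often.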